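In `C[N@H+:6]([O-:2])[CH2:5]O>>C[NH:6][O:2][CH2:5]O`, N6 carries a methyl group, one hydrogen, the oxygen O2 and the methylene carbon C5, and C5 carries a hydroxy group. The steps classed with this one are steps that start from one molecule, taken from a public data set and computed anew; they share one pattern of bonds with it: a carbon-oxygen bond forms and a carbon-nitrogen bond breaks. In the steps of one class the same bonds change and the same ones share an atom; the members have at most 10 non-hydrogen atoms.

Which charges does the reactant carry? N6 bears a formal positive charge. O2 is bonded to N6 alone and bears a formal negative charge. The two charges stand on neighbouring atoms, and the molecule as a whole is neutral.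

Which atoms react? C5, N6 and O2 make up a chain with N6 in the middle. C5 and O2 are its two ends, each bonded to N6, with no bond between them.

Which bonds change? C5-O2 forms and C5-N6 breaks. Both bonds lie at C5, the carbon that changes its partner from N6 to O2.

What is new in the product, `C[NH:6][O:2][CH2:5]O`? No formal charge remains: O2 is a neutral atom linking C5 and N6, and N6 is a neutral nitrogen. C5 now bears two oxygens, O2 and the hydroxy oxygen.

Measured from the minimum at the reactant end of the path, the two barriers share one level, B3LYP-D3(BJ)/def2-SVP in the gas phase, which also gave geometries and harmonic frequencies; in this class one molecule passes through the saddle point. The zero-point energy is the vibrational energy left at absolute zero; the saddle point's share less the starting point's is added to the electronic barrier. For this step the calculation gives 57.2 kcal/mol in electronic energy and 54.7 kcal/mol with zero-point energy: its correction is -2.5 kcal/mol. Counted over 137 of the class's steps, the correction has a median of -2.1 kcal/mol; the middle four fifths reach from -2.7 kcal/mol to -0.9 kcal/mol; the step told here lies inside that range. With only the electronic barrier of a further step in hand: take off 2.1 kcal/mol, keep 1.2 kcal/mol as margin; at least four of five counted steps lay inside. Tried on this step: 57.2 kcal/mol with 2.1 kcal/mol taken off comes to 55.1 kcal/mol; the calculation gives 54.7 kcal/mol: 0.4 kcal/mol off, inside the margin.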